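How high is the barrier of the step `C(CC[N:5](C[C@H]1NC[C@@H]2[C@H](C1)CCCC2)C(C)(C)C)[CH2:4][Br:7]>>[C@H]12[C@@H](CCCC2)C[C@H](NC1)C[N+:5]1(CCC[CH2:4]1)C(C)(C)C.[Br-:7]`, and how long are N5-C4 and C4-Br7 at its transition state?

The forecaster could see the structures, the two bonds that change, the level and the medium, and it could see no number of the calculation. In kind, the step is a ring closure in which an amine expels bromide from its own chain. N5 carries a tert-butyl group, a methylene link to the bicyclic amine, and the four-carbon chain with Br7 on its terminal carbon C4. The product holds a five-membered ammonium ring and stands beside bromide.

The forecaster reasoned that two neutral groups would become a cation and an anion, and that nothing would screen this separation of charge in the gas phase. It expected a late, strongly polar transition state with much negative charge on the bromide. The forecaster thought that closing a five-membered ring should be favourable because few rotors would freeze and the chain would reach the backside of C4 fairly easily. The forecaster judged that the tert-butyl group on N5 would raise the barrier somewhat, and that the electron-rich nitrogen would offset part of that penalty. The hydrogen of the ring secondary amine might reach the departing bromide and lower the barrier. The forecaster concluded that these effects would partly cancel in the barrier. It expected C4-Br7 to be greatly stretched at the saddle point. It expected N5-C4 to be fairly advanced there, but longer than its final length because of resistance from the tert-butyl group.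

For what follows, gas-phase electronic energy is meant, counted from the minimum at the start of the path. Behind energies and geometries stands OrbMol v2, a neural network potential.

The calculation shows a barrier of 30.0 kcal/mol. The blind guess of 21.0 kcal/mol for the barrier turned out 9.0 kcal/mol too low. The step also carries a reaction energy of 11.5 kcal/mol, from one end of the path to the other, where the products lie together as an ion pair. A single initial conformer stands behind the barrier.

Now the geometry. The Wiberg bond orders stem from GFN2-xTB. The saddle point has N5-C4 with a bond order of 0.35 in the transition structure and C4-Br7 with a bond order of 0.53.

The breaking bond comes next, with C4-Br7 at 1.95 Å at the reactant end. The optimised saddle point shows C4-Br7 measuring 2.53 Å in the transition structure. The guess of 2.55 Å for C4-Br7 lay 0.02 Å too long.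

The new bond remains, and the product structure has N5-C4 at 1.54 Å at the product end. The saddle point shows N5-C4 of length 2.04 Å at the transition state. The forecast of 2.08 Å for N5-C4 came out 0.04 Å too long. The potential aims to copy ωB97M-V/def2-TZVPD. The uphill reaction energy belongs to the gas phase. A polar solvent stabilises the ammonium and bromide ions, and there such a ring closure runs downhill.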